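What could the forecaster see? It had the structures, the bonds that change, the level and the medium; of the calculation's numbers it saw none. The step as drawn is `C1(C)(C)O[C@]2(CO1)O[CH:1]=[C:2]([O:9][CH2:5][CH:4]=[CH2:7])[C@@H](OC)[C@@]2([C@]1(C)CO1)O>>[CH2:7]([CH:4]=[CH2:5])[C@@H:1]1[C:2]([C@@H](OC)[C@](O)([C@@]2(C)OC2)[C@]2(O1)COC(C)(C)O2)=[O:9]`. The reaction is the Claisen rearrangement of an allyl enol ether.

What can be read off the drawing? In the reactant, O9 stands on C2 and is bonded to C5 of the allyl group, and the double bond of the ring runs between C2 and C1. C7 is the terminal carbon of the allyl double bond to C4. In the product, C7-C1 is a new bond and C5-O9 is lost. O9-C2 turns into a double bond and C2-C1 turns into a single bond. C4-C5 becomes a double bond and C7-C4 becomes single.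

What has to be known next is how high the barrier is. The forecaster judged the barrier against the parent system in the gas phase and expected a similar value here. It reasoned that the ring oxygen on C1 would stabilise the enol ether through conjugation. The forecaster expected part of that stabilisation to be lost at the transition state, and that loss should raise the barrier slightly. It thought that oxocarbenium character at the transition state might offset part of this loss. The forecaster assumed that the cyclic enol ether would hold the vinyl portion in a suitable geometry.

And how stretched should the two bonds be? The forecaster reasoned that the weak allylic carbon-oxygen bond should stretch before the carbon-carbon bond forms. It expected C7-C1 to remain the longer of the two. The forecaster thought that the ring oxygen on C1 should keep C7-C1 slightly extended.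

Now the calculation. The neural network potential OrbMol v2 produced both geometries and energies. Numbers mean gas-phase electronic energy, counted from the starting minimum.

Which side holds the lower energy? The two structures give a reaction energy of -21.4 kcal/mol, from start to end of the path. And what separates them? The calculation arrives at a barrier of 25.5 kcal/mol. The blind forecast of 29.0 kcal/mol for the barrier lies 3.5 kcal/mol over the calculated value. One initial conformer stands behind the barrier.

The bond orders are Wiberg values, taken from GFN2-xTB. How far has each bond come, then? For the two bonds that form and break, the computed values are C7-C1 with a bond order of 0.31 in the transition structure and C5-O9 with a bond order of 0.43. On the ring side stand C2-C1 with a bond order of 1.38 and O9-C2 with a bond order of 1.39. On the allyl side stand C4-C5 with a bond order of 1.40 and C7-C4 with a bond order of 1.53.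

Then the lengths. For the bond that breaks, the optimised structures have C5-O9 at 1.44 Å at the start of the path and a C5-O9 distance of 1.91 Å at the saddle point. The guess of 1.98 Å for C5-O9 is 0.07 Å longer than the calculated value. For the bond that forms, they have C7-C1 measuring 1.54 Å at the product end and a C7-C1 distance of 2.22 Å in the transition state. The guess of 2.32 Å for C7-C1 is 0.10 Å longer than the calculated value. The potential was fitted to ωB97M-V with def2-TZVPD. The energy of the saddle point was lowered by three tenths of a kcal/mol, a correction fitted to DFT on related steps.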